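`C/[N:5]=[N+:7](\C)[N-:3]C(=O)C(F)(F)F.C[C:4]#[CH:2]`

Start with the drawn dipole `C/[N:5]=[N+:7](\C)[N-:3]C(=O)C(F)(F)F`. Its end atom N3 bears a trifluoroacetyl group, its other end atom N5 bears a methyl group, and the central atom N7 bears another methyl group. The alkyne brings a hydrogen on C2 and a carbon substituent on C4. Two bonds form, N5-C4 and N3-C2, and the product holds C2 and C4 in a ring with the three nitrogens.

What differs between the two reactions? The methyl member uses `[CH:2]#[C:4]C`, and the cyanomethyl member uses `[CH:2]#[C:4]CC#N`. The varied group stands directly on C4, an atom on which a new bond forms. In the cyanomethyl member, a methylene carbon lies between C4 and the cyano group. Everything else in the pair is the same.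

What would one expect from the structures alone? The forecaster reasoned that donation from the dipole into the empty orbital of the alkyne would govern the bond forming. It reasoned that a cyanomethyl group would pull electron density out of the triple bond. The forecaster expected the methyl group to give no such help. The saturated carbon next to the cyano group should mute that pull. The forecaster expected the cyanomethyl member to have the lower barrier, and it guessed a value for the gap.

Energies are given in electronic energy at ωB97M-V/def2-TZVP//B3LYP-D3(BJ)/def2-SVP in the gas phase, unless something else is named, and a barrier is counted from the separated molecules. The blind forecast that the cyanomethyl member would have the lower barrier holds: the barrier in electronic energy above the separated molecules at ωB97M-V/def2-TZVP//B3LYP-D3(BJ)/def2-SVP in the gas phase for the cyanomethyl member, 10.8 kcal/mol, is lower than that for the methyl member, 14.6 kcal/mol. On the size of the gap, the blind forecast of 1.5 kcal/mol for the gap by which the cyanomethyl member would lie below the other, both barriers taken in electronic energy above the separated molecules at ωB97M-V/def2-TZVP//B3LYP-D3(BJ)/def2-SVP in the gas phase, came out 2.3 kcal/mol too small. In the calculation, the barrier in electronic energy above the separated molecules at ωB97M-V/def2-TZVP//B3LYP-D3(BJ)/def2-SVP in the gas phase of the cyanomethyl member lies 3.8 kcal/mol below that of the methyl member.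

What happens at the reacting bonds? The varied group stands on C4. The bond to ask about next is N5-C4, and then N3-C2. Bond orders are Wiberg bond orders in the IAO basis, at B3LYP-D3(BJ)/def2-SVP. The two members are about the same in the N5-C4 distance, the share of its change in bond order that N5-C4 has made and the share of its change in bond order that N3-C2 has made, all at the transition state. For the methyl member, N5-C4 at the transition state of the methyl member, 2.15 Å, and N3-C2, 2.16 Å, are about the same. For the cyanomethyl member, N3-C2 at the transition state of the cyanomethyl member, 2.10 Å, is shorter than N5-C4, 2.17 Å. Across the pair, N3-C2 at the transition state of the cyanomethyl member, 2.10 Å, is shorter than that bond at the transition state of the methyl member, 2.16 Å.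

How does the progress of the two bonds compare within each member? At the transition state of the methyl member, N5-C4 and N3-C2 are about equally far along, and at the transition state of the cyanomethyl member, N3-C2 and N5-C4 are about equally far along. Along the path, the transition state is early in both members.

Where does the step end? Each product is a ring with N5-C4 and N3-C2 in place. The reaction energy in electronic energy between the separate, relaxed molecules of the two sides at ωB97M-V/def2-TZVP//B3LYP-D3(BJ)/def2-SVP in the gas phase for the cyanomethyl member, -62.8 kcal/mol, is lower than that for the methyl member, -59.7 kcal/mol.

How far does the barrier hang on the method? The barrier in electronic energy above the separated molecules at B3LYP-D3(BJ)/def2-SVP in the gas phase for the methyl member, 8.3 kcal/mol, is higher than that for the cyanomethyl member, 4.6 kcal/mol.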